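On seeing `O=[C:3](O[NH:5][C:9](=O)O)[NH2:1]`, the forecaster thought of a double exchange of amino groups between two carbonyl carbons. What has to be known before any number is asked for? Only what the drawing shows. N1 is bonded to C3, and C3 is joined through an oxygen to N5, which in turn is bonded to C9. The whole change is `O=[C:3](O[NH:5][C:9](=O)O)[NH2:1]>>O=[C:9](O)[NH2:1].O=[C:3]1O[NH:5]1`. N5-C3 forms and C9-N1 forms. C3-N1 breaks and N5-C9 breaks. N5 is already linked to C3 through the oxygen, so the new bond closes a ring of three atoms, `O=C1NO1`, and the other fragment leaves as `NC(=O)O`.

How high would the climb be? The forecaster reasoned that the small ring would be a costly product. It thought that the ordinary second product could hardly pay for that cost. The forecaster pictured N5 reaching C3 at a very acute angle across the oxygen bridge, and it pictured N1 swinging onto C9 with little room for the usual approach to a carbonyl group. It judged both carbonyl carbons to be deactivated by their hydroxy and amino substituents, so that neither addition should be easy. The barrier was therefore expected to lie beyond that of common acyl transfers.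

Where would the saddle point lie? The forecaster reasoned that a reaction running toward a costly product should have a transition state that looks like the products. The forming bonds were thus expected to be already rather short, with the ring-closing bond guessed the shorter of the two. The position was guessed to be late.

Which geometry does the calculation find? The reacting atoms N1, C3, N5 and C9 form a ring of four atoms, and the calculation gives N5-C3 at 1.55 Å and C9-N1 at 1.60 Å and C3-N1 at 1.60 Å and N5-C9 at 1.75 Å at the transition state. What do these lengths start from and end at? The breaking bonds begin with C3-N1 at 1.35 Å at the reactant end of the path and N5-C9 at 1.39 Å. The forming bonds end with N5-C3 at 1.38 Å at the product end of the path and C9-N1 at 1.35 Å. As for the course of the path, the path has a single stage, and along the path N5-C3 and C9-N1 change together.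

Lengths alone leave open how far each bond has gone. A convention is needed here: charges are IAO charges and bond orders are Wiberg bond orders in the IAO basis. By this count, N5-C3 has made 64% of its change in bond order at the transition state, and C9-N1 has made 56% of its change in bond order. On the breaking side, C3-N1 has made 42% of its change in bond order, and N5-C9 has made 52% of its change in bond order. Over the whole set, the four forming and breaking bonds have made 54% of their change in bond order on average. Does charge move among the four atoms? The calculation puts -0.50 e on N1 at the reactant end of the path and -0.35 e on N1 at the transition state.

Now the energies, which need a convention of their own: unless something else is named, an energy here is an electronic energy at B3LYP-D3(BJ)/def2-SVP in the gas phase, and a barrier is counted from the minimum at the reactant end of the path. The calculation gives a barrier of 77.6 kcal/mol in electronic energy above the minimum at the reactant end of the path at B3LYP-D3(BJ)/def2-SVP in the gas phase. From end to end it gives a reaction energy of 26.6 kcal/mol in electronic energy between the minima at the two ends of the path at B3LYP-D3(BJ)/def2-SVP in the gas phase.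

What became of each guess? On the height: the blind forecast of 60.0 kcal/mol for the barrier in electronic energy above the minimum at the reactant end of the path at B3LYP-D3(BJ)/def2-SVP in the gas phase came out 17.6 kcal/mol too low. On the ring-closing bond: the blind forecast of 1.70 Å for N5-C3 at the transition state came out 0.15 Å too long, which counts as a hit. On the bond that carries N1 across: the forecast of 1.75 Å for C9-N1 came out 0.15 Å too long, which counts as a hit. On where the saddle point lies: the blind forecast that the transition state would be late does not hold: the saddle point is central.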